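Take the bonds you have to make and break, and read them off the atom labels of this step: `C/[N+:6]([CH2-:8])=[CH:2]\C#N.C[C:3](C#N)=[CH2:9]>>C[N:6]1[CH2:8][C@:3](C)(C#N)[CH2:9][C@@H:2]1C#N`. As drawn, from left to right, this step is a 1,3-dipolar cycloaddition of an azomethine ylide to an alkene. What is new on the product side? C2-C9 forms, and C8-C3 forms. What is gone? No single bond breaks: C9-C3 drops to a single bond, and the double bond that N6 carries on the left is gone as well. Now the molecules. On the left you have the ylide, with a formal plus charge on N6 and a formal minus charge on C8, a methylene end. N6 also bears a methyl group, and its double bond runs to C2, which bears one hydrogen and a cyano group. Beside it stands the alkene: C9 is a methylene end, and C3 bears a methyl group and a cyano group. What do you get on the right? A neutral molecule built on a five-membered ring with one nitrogen. Its ring runs N6, C8, C3, C9, C2 and back to N6. C3 carries its methyl and cyano groups beside C8 and C9, and C2 carries its hydrogen and cyano group beside N6 and C9. The drawing gives both C2 and C3 a defined configuration. One set of geometries, optimised at B3LYP-D3(BJ)/def2-SVP, serves both levels; the energies are electronic, in the gas phase; by reaction energy is meant the difference between the separate, relaxed molecules of the two sides. For this step the calculation gives a reaction energy of -53.5 kcal/mol at B3LYP-D3(BJ)/def2-SVP and of -47.5 kcal/mol at B3LYP-D3(BJ)/def2-TZVP; the shift is +6.0 kcal/mol. Within the class, over 449 counted steps, the median shift is +6.7 kcal/mol and eight of ten fall between +5.9 kcal/mol and +8.0 kcal/mol; this step is among those counted and lies inside that span. On a further step of the class, its reaction energy at B3LYP-D3(BJ)/def2-SVP plus 6.7 kcal/mol stands for the one at B3LYP-D3(BJ)/def2-TZVP, usually to within 1.3 kcal/mol (how far the span above reaches from its median); it is the shift's spread that the margin measures: how near either level comes to the true value is another matter. Worked on this step, -53.5 kcal/mol plus 6.7 kcal/mol makes -46.8 kcal/mol, where B3LYP-D3(BJ)/def2-TZVP gives -47.5 kcal/mol; 0.7 kcal/mol apart, inside the margin.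

How often such an estimate holds was counted on some computed cases of the class; for further cases it may hold less often.

On the same geometries the more reliable ωB97M-V/def2-TZVP gives this step a reaction energy of -62.4 kcal/mol.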